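`CC(C)[C:6]#[N+:5][O-:7].FC(F)(F)[C:1]#[CH:8]>>CC(C)[c:6]1[n:5][o:7][cH:8][c:1]1C(F)(F)F`

`CC(C)[C:6]#[N+:5][O-:7].C[C:1]#[CH:8]>>CC(C)[c:6]1[n:5][o:7][cH:8][c:1]1C`

Each of the two reactions drawn here, read from left to right, is a 1,3-dipolar cycloaddition of a nitrile oxide to an alkyne.

The single change: on C1 of the alkyne, the trifluoromethyl member carries a trifluoromethyl group where the methyl member carries a methyl group; everything else in the two drawings is identical. Partner in both: isopropyl nitrile oxide, a C6-N5-O7 chain with the isopropyl group on C6, the formal positive charge on N5 and the formal negative charge on O7. The other partner is a terminal alkyne: C1 bears the varied group, C8 bears a hydrogen, and C1-C8 is the triple bond. Two new bonds form in each member: C6-C1 and O7-C8. So the three atoms of the nitrile oxide chain and the two alkyne carbons close a ring. No bond breaks outright. Going by the drawing, C6-N5 goes from triple to double, and C1-C8 also goes from triple to double. The varied group sits directly on a reacting atom: C1, one end of the new bond to C6. Each product is an isoxazole, a five-membered ring with O7 bonded to N5; the isopropyl group stays on C6, the varied group on the neighbouring C1, and the hydrogen on C8.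

All barriers here come from one level, B3LYP-D3(BJ)/def2-SVP, in the gas phase; each structure is optimised at B3LYP-D3(BJ)/def2-SVP, and the harmonic frequencies are computed on it at the same level; gaps of 1.0 kcal/mol or less are left uncalled; the two barriers have the same kind of zero: the separated molecules; the free energies are for 298.15 K, each molecule taken as an ideal gas at 1 atm; from two separated molecules a barrier in free energy also counts the free motion that is lost when the two move as one at the saddle point, which the electronic energy leaves out.

The trifluoromethyl member comes to a barrier of 4.7 kcal/mol in electronic energy, the methyl member to one of 12.7 kcal/mol: the two lie 8.0 kcal/mol apart, and the trifluoromethyl member has the lower barrier.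

In free energy the calculation gives 17.8 kcal/mol for the trifluoromethyl member and 25.1 kcal/mol for the methyl member; between the two lies a gap of 7.3 kcal/mol, the trifluoromethyl member being the lower.

With the change of the kind of energy the trifluoromethyl member's barrier moves by +13.1 kcal/mol and the methyl member's by +12.4 kcal/mol; the methyl member's barrier less the trifluoromethyl member's makes a gap of +8.0 kcal/mol before the change and of +7.3 kcal/mol after, a move of 0.7 kcal/mol.

Across 182 counted pairs of 139 reactions in this class, the median size of a barrier's move is 12.2 kcal/mol, that of a gap's move 0.6 kcal/mol; 1.2 kcal/mol or less is the move of eight gaps in ten; where the gap is called in electronic energy, in 99 pairs, the order holds in free energy in 81, turns in 1 and is too close to call in 17; the count takes in this pair too.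

Should a further pair of this class come up, the gap in electronic energy carries over to free energy as it is, within 1.2 kcal/mol in eight cases of ten; against a gap's 0.6 kcal/mol, a barrier's own median move is 12.2 kcal/mol: twice as much or more; none of these numbers says how accurate the harmonic treatment is.

Worked on this pair: a move of 0.7 kcal/mol, within the allowance of 1.2 kcal/mol; and the order stands: the lower barrier is the trifluoromethyl member's in electronic energy and in free energy.

How often such an estimate holds was counted on some computed cases of the class; for further cases it may hold less often.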